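`CC(C)O[C:3](=[O:1])[CH:4]=[C:10]=[O:6].[CH2:8]=[O:7]>>CC(C)O[C:3]1=[CH:4][C:10](=[O:6])[O:7][CH2:8][O:1]1`

`CC(C)O[C:3](=[O:1])[CH:4]=[C:10]=[O:6].C1CC1[CH:8]=[O:7]>>CC(C)O[C:3]1=[CH:4][C:10](=[O:6])[O:7][C@@H:8](C2CC2)[O:1]1`

Taken from left to right as drawn, the one reaction is a [4+2] cycloaddition of an alpha-oxoketene with a carbonyl compound to a 1,3-dioxin-4-one and so is the other.

The single change between the two structures is at C8: one of the two hydrogens there in the hydrogen member is a cyclopropyl group in the cyclopropyl member. In the hydrogen member the left-hand side holds two molecules: the isopropyl ester of the alpha-oxoketene, and formaldehyde with its double bond between C8 and O7. In the ketene, C3 is the ester carbon, double-bonded to O1 and single-bonded to C4; C4 is double-bonded to C10, and C10 to O6. The cyclopropyl member has this ketene too, with cyclopropanecarbaldehyde as its partner, C8 again double-bonded to O7. On the right-hand side of each member stands one molecule, with a ring of six atoms: O1, C3, C4, C10, O7 and C8. For both members, O1-C8 and C10-O7 are new bonds, C3-C4 rises to a double bond, and O1-C3, C4-C10 and C8-O7 each drops to a single bond. No link between two atoms is gone. The cyclopropyl group stands directly on C8, an atom whose bonds change: on the left-hand side that is the carbonyl carbon, on the right-hand side the ring carbon between O1 and O7.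

For both members the reaction energy is taken between the separate, relaxed molecules of the two sides, right-hand side less left-hand side; reaction energies are ranked with their signs, the more negative being the lower, and not ranked at 1.0 kcal/mol or less apart; the structures of reactants and products were optimised once, at B3LYP-D3(BJ)/def2-SVP, and both levels use them; only the level changes; the reaction energies stay electronic and in the gas phase.

For the reaction energy at B3LYP-D3(BJ)/def2-SVP the calculation returns -24.0 kcal/mol for the hydrogen member and -17.8 kcal/mol for the cyclopropyl member; the difference comes to 6.2 kcal/mol, and the lower value belongs to the hydrogen member.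

The reaction energies at ωB97M-V/def2-TZVP are -23.1 kcal/mol (the hydrogen member) and -17.1 kcal/mol (the cyclopropyl member); the two differ by 6.0 kcal/mol, with the hydrogen member the lower.

The difference, the cyclopropyl member's reaction energy less the hydrogen member's, is what a formal exchange would cost or give: the cyclopropyl member's reaction forwards together with the hydrogen member's backwards.

The step from B3LYP-D3(BJ)/def2-SVP to ωB97M-V/def2-TZVP changes the reaction energy of the hydrogen member by +0.9 kcal/mol and that of the cyclopropyl member by +0.7 kcal/mol; the difference reads +6.2 kcal/mol at B3LYP-D3(BJ)/def2-SVP and +6.0 kcal/mol at ωB97M-V/def2-TZVP and so changes by 0.2 kcal/mol.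

From 468 reactions of this class 824 pairs were formed and counted: a pair's difference changes by a median of 0.6 kcal/mol, against 1.3 kcal/mol for a reaction energy alone, both as sizes; in eight pairs out of ten the change is 1.4 kcal/mol or less; for the 551 pairs that can be ranked at B3LYP-D3(BJ)/def2-SVP, the ranking at ωB97M-V/def2-TZVP is the same in 472, reversed in 1 and too close to call in 78; this pair was itself counted.

For one more pair from the class, the difference at B3LYP-D3(BJ)/def2-SVP serves as the estimate at ωB97M-V/def2-TZVP, to within 1.4 kcal/mol eight times out of ten; of the 551 ranked pairs the ranking survives in 472; one reaction energy alone shifts by 1.3 kcal/mol in the median, at least double the 0.6 kcal/mol of a difference; the counts compare one setting with the other and give no verdict on either level.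

The rule, applied to this pair, misses by 0.2 kcal/mol, within the 1.4 kcal/mol allowed; and the hydrogen member keeps the lower reaction energy from B3LYP-D3(BJ)/def2-SVP to ωB97M-V/def2-TZVP.

How often such an estimate holds was counted on some computed cases of the class; for further cases it may hold less often.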